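The groups on the reacting atoms can be read from the reaction as drawn, `C=[C-:8][N@+:7](C)(NC)[C:5](=C)C>>C=[C:8]([C:5](=C)C)[N:7](C)NC`. The bonds that change in this step: a carbon-carbon bond forms and a carbon-nitrogen bond breaks; the members of its class, steps that start from one molecule, drawn from a public data set and recomputed here, share this pattern. For the class it counts which bonds change and which of them share an atom, nothing else in the molecule; no member has more than 10 non-hydrogen atoms.

The reactant is a single neutral molecule with opposite formal charges on two neighbouring atoms. N7 carries the positive charge and four substituents: a methyl group, a methylamino group, C8 and C5. It is drawn as a stereocentre. C8 carries the negative charge and is an alkene carbon with two bonded partners: a double bond joins it to a terminal methylene group, and a single bond joins it to N7. C5 is also an alkene carbon, with a double bond to its own methylene end and a methyl group, and the three carbons form an isopropenyl group on N7. C8 and C5 are separated by N7, and no bond links them in the reactant. N7-C5 breaks and C8-C5 forms, shifting C5 from the nitrogen to the neighbouring carbon. The new bond gives a neutral conjugated diene: C8 now bears its methylene end, N7 and C5, while C5 bears its methylene end, its methyl group and C8. N7 has no formal charge and three substituents.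

Both barriers are electronic energies in the gas phase, counted from the minimum at the reactant end of the path, on geometries from B3LYP-D3(BJ)/def2-SVP. 22.2 kcal/mol at B3LYP-D3(BJ)/def2-SVP, 27.1 kcal/mol at ωB97M-V/def2-TZVP: this step's barrier moves by +4.9 kcal/mol between the two. In its class, 155 steps computed alike, the same change comes to +0.3 kcal/mol in the median and to between -5.1 kcal/mol and +6.3 kcal/mol in eight of ten: this step lies inside that span. The class's median move, +0.3 kcal/mol, is small: what counts on a next step of this class computed alike is the allowance: the barrier at B3LYP-D3(BJ)/def2-SVP with the median added came within 6.0 kcal/mol of the barrier at ωB97M-V/def2-TZVP in eight of ten or more of these steps. 4.9 kcal/mol is this step's miss with nothing added, 4.6 kcal/mol its miss with the median added (22.2 kcal/mol gives 22.5 kcal/mol, against 27.1 kcal/mol at ωB97M-V/def2-TZVP); the second is within the allowance. The 155 steps counted include this step.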